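Start with the groups in the drawing: `COC(=O)[c:9]1[cH:2][cH:6][cH:13][c:11]([O:7][CH2:3][CH:12]=[CH2:5])[cH:10]1>>COC(=O)[C:9]1=[CH:10][C:11](=[O:7])[C@@H:13]([CH2:5][CH:12]=[CH2:3])[CH:6]=[CH:2]1`.

As drawn, from left to right, this step is a Claisen-type [3,3]-sigmatropic rearrangement of an allyl vinyl or allyl aryl ether, sulfide or amine.

The reactant is a methyl benzoate that also carries an allyl ether on its ring. The ester group sits on C9 and the ether oxygen O7 on C11, with C10, bearing a hydrogen, between those two carbons. The other ring neighbour of C11 is C13, which bears a hydrogen and stands para to C9. The allyl chain runs from O7 through the methylene carbon C3 and then C12 to the terminal methylene carbon C5. O7-C3 breaks and C13-C5 forms. The product is a cyclohexadienone: C11-O7 rises to a double bond, giving a ketone, and C13 bears one hydrogen and the allyl group, joined through C5. In that allyl group, C3-C12 rises to a double bond and C12-C5 drops to a single bond, with C3 as the new terminal methylene carbon. In the ring, C6-C2 and C9-C10 rise to double bonds, while C13-C11, C13-C6 and C11-C10 drop to single bonds.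

In this class one molecule passes through the saddle point; its barriers here are measured from the reactant at its lowest located minimum, at B3LYP-D3(BJ)/def2-SVP, gas phase, on that level's own geometries and harmonic frequencies. At absolute zero the vibrations still hold energy, the zero-point energy; its change up to the saddle point corrects the electronic barrier. The electronic barrier of this step, 35.4 kcal/mol, becomes 33.9 kcal/mol with zero-point energy: the correction amounts to -1.5 kcal/mol. -1.4 kcal/mol is the median correction over 2,211 of the class's steps, and -1.8 kcal/mol to -0.9 kcal/mol holds four in five of them; the step told here lies inside that range. With 1.4 kcal/mol taken off, the electronic barrier met the barrier with zero-point energy within 0.5 kcal/mol in at least four of five counted steps; the same serves for a further step of the class. Here: 35.4 kcal/mol less 1.4 kcal/mol leaves 34.0 kcal/mol, against 33.9 kcal/mol computed: 0.1 kcal/mol apart, inside the margin.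

How often such an estimate holds was counted on some computed cases of the class; for further cases it may hold less often.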